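Which bonds change when this azide on a pyridine closes its ring, and what barrier belongs to that step?

Start with the bonds to be made and broken, and read their atom labels off the reaction as drawn: `c1coc(-c2cc[c:8]([N:5]=[N+:6]=[N-:1])[n:4]c2)c1>>c1coc(-c2cc[c:8]3[n:5][n:6][n:1][n:4]3c2)c1`. The step drawn here, read from left to right, is an azide-tetrazole ring closure. The one bond to be made is N4-N1, and it closes a ring. No bond is broken outright. Bonds also change in order: C8-N5, a single bond in the reactant as drawn, gains double-bond character, and N5-N6 and N6-N1 are drawn as double bonds in the reactant and as aromatic ring bonds in the product, whose Kekulé form has N5-N6 and C8-N4 single and N6-N1 still double.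

Now the reactant itself. It is a pyridine: a six-membered ring of five carbons and one nitrogen, N4. C8 stands directly beside N4 and carries the azide group, a chain of three nitrogens. N5 is the inner atom of the chain, bonded to C8. N6 is the middle atom and bears the formal positive charge. N1 is the end atom and bears the formal negative charge. N4 carries no substituent, and C8 bears no hydrogen. Across the pyridine ring from C8 sits a furan ring, attached through the furan carbon next to its oxygen.

The product carries a new five-membered ring of one carbon and four nitrogens, a tetrazole fused to the pyridine ring. C8 and N4 belong to both rings. N4 now bears N1 as a third ring neighbour, and the formal charges of the azide group are gone as drawn.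

Electronic energies in the gas phase, barriers from the reactant at its lowest located minimum; both levels on geometries from B3LYP-D3(BJ)/def2-SVP. Between B3LYP/def2-SVP and B3LYP-D3(BJ)/def2-SVP this step's barrier moves by -0.7 kcal/mol: from 21.4 kcal/mol to 20.7 kcal/mol. In its class, 355 steps computed alike, the same change comes to -0.6 kcal/mol in the median and to between -1.0 kcal/mol and -0.5 kcal/mol in eight of ten: this step lies inside that span. For a next step of this class computed alike: add the class's median to the barrier at B3LYP/def2-SVP and allow for 0.4 kcal/mol: so near the sum came to the barrier at B3LYP-D3(BJ)/def2-SVP in eight of ten or more of these steps. Held against this step: the sum, 20.8 kcal/mol, lies 0.1 kcal/mol from the barrier at B3LYP-D3(BJ)/def2-SVP, 20.7 kcal/mol: inside the allowance.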